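On seeing `CC(=O)/[CH:3]=[N+:8](\C)[CH2-:9].C/[CH:7]=[CH:1]/C(F)(F)F>>CC(=O)[C@H:3]1[N:8](C)[CH2:9][C@@H:7](C)[C@@H:1]1C(F)(F)F`, the forecaster reasoned that the unit running through C3, N8 and C9 would be the electron-rich side of the pair. The step drawn here, read from left to right, is a 1,3-dipolar cycloaddition of an azomethine ylide to an alkene. Partner A is `[CH2-:9]/[N+:8](C)=[CH:3]/C(C)=O`, which bears C3, N8 and C9, and partner B is `C/[CH:7]=[CH:1]/C(F)(F)F`, which bears C1 and C7.

The drawing fixes the substituents. C3 carries the acetyl group, N8 carries a methyl group and a formal positive charge, and C9 is a bare methylene end with a formal negative charge. C1 bears the trifluoromethyl group and C7 a methyl group. Two bonds form, C3-C1 and C9-C7, and the double bonds C1-C7 and C3-N8 drop to single bonds. The product holds a five-membered ring with one nitrogen in it.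

The forecaster reasoned that C9, unsubstituted and carbanion-like, should be the more nucleophilic end of partner A. It reasoned that the acetyl group would delocalize negative charge at C3 and leave that end softer and less reactive. The forecaster argued that the trifluoromethyl group should make the alkene electron-poor, and that C7, the carbon remote from that group, would be the natural electrophilic site. The best orbital match was thought to pair C9 with C7. C3-C1 would then join two electronically mismatched atoms. On this reasoning C9-C7 should be the shorter of the two forming bonds at the transition state, with C3-C1 the longer. The forecaster judged that a highly reactive ylide meeting an activated alkene should face a low barrier. The forecaster concluded that the transition state should lie early, with both forming bonds still long.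

The calculation can now be taken up, one quantity at a time. In what comes next, the setting, unless another is named: enthalpy, ωB97M-V/def2-TZVP//B3LYP-D3(BJ)/def2-SVP, the gas phase, with a barrier measured from the separated molecules. The path runs in one stage. How high is the climb to the transition state? The calculation arrives at a barrier of 3.3 kcal/mol at ωB97M-V/def2-TZVP//B3LYP-D3(BJ)/def2-SVP in the gas phase, in enthalpy, above the separated molecules. The blind forecast of 10.0 kcal/mol for the barrier in enthalpy above the separated molecules at ωB97M-V/def2-TZVP//B3LYP-D3(BJ)/def2-SVP in the gas phase was 6.7 kcal/mol too high. The step as a whole carries a reaction energy of -57.3 kcal/mol at ωB97M-V/def2-TZVP//B3LYP-D3(BJ)/def2-SVP in the gas phase, in enthalpy, between the separate, relaxed molecules of the two sides.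

What does each molecule pay to reach the transition state? For the first of them the calculation assigns 7.8 kcal/mol of electronic energy to distort partner A into its transition-state shape at B3LYP-D3(BJ)/def2-SVP in the gas phase. For the alkene there is 9.4 kcal/mol of electronic energy to distort partner B into its transition-state shape at B3LYP-D3(BJ)/def2-SVP in the gas phase. Against these two costs stands an electronic interaction energy of -20.1 kcal/mol between the two distorted partners at the transition state at B3LYP-D3(BJ)/def2-SVP in the gas phase.

What of the geometry at that point? The optimised structure has a C9-C7 distance of 2.22 Å at the transition state. The forecast of 2.20 Å for C9-C7 was 0.02 Å too short, which counts as a hit. The second forming bond appears as a C3-C1 distance of 2.59 Å. The forecast of 2.40 Å for C3-C1 was 0.19 Å too short. For scale, the finished ring holds a C3-C1 distance of 1.55 Å at the product end of the path and a C9-C7 distance of 1.56 Å.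

The electronic description comes next, and the charges are IAO charges and the bond orders are of Wiberg's kind, in the IAO basis, at B3LYP-D3(BJ)/def2-SVP. Among the bonds that exist from the start, the computed structure has C1-C7 with a bond order of 1.54 at the transition state and C9-N8 with a bond order of 1.35. Charge passes between the molecules in this region of the path: partner A has given up 0.14 e of charge at the transition state, and partner B has taken up 0.14 e of charge at the transition state. Atom by atom, the methylene end shows -0.26 e on C9 at the reactant end of the path and -0.21 e on C9 at the transition state. The alkene carbon bearing the trifluoromethyl group shows -0.21 e on C1 at the reactant end of the path and -0.26 e on C1 at the transition state.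

How far have the new bonds come? The forming bonds stand at C9-C7 with a bond order of 0.35 and C3-C1 with a bond order of 0.21. As for progress, C9-C7 has covered 34% of the way to its product bond order, and C3-C1 has covered 21% of the way to its product bond order. The two forming bonds have made 27% of their change in bond order on average, and the computed structure has a synchronicity of 0.75 at the transition state. The blind forecast that the transition state would be early holds: this is an early transition state.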